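`CC(C)[N+:8]([B-:9](F)(F)[CH2:5][CH:4]=[CH2:1])=[CH2:3]>>CC(C)[N:8]([B:9](F)F)[CH2:3][CH2:1][CH:4]=[CH2:5]`

`FC(F)[N+:8]([B-:9](F)(F)[CH2:5][CH:4]=[CH2:1])=[CH2:3]>>FC(F)[N:8]([B:9](F)F)[CH2:3][CH2:1][CH:4]=[CH2:5]`

As drawn, from left to right, either reaction is a transfer of the allyl group from boron to the imine carbon within the adduct of an allylborane with an imine, over a ring of six, giving an aminoborane.

The isopropyl member and the difluoromethyl member share everything that reacts. In each, boron B9 carries two fluorines and an allyl chain, joined through C5, then C4, to the methylene end C1. B9 is also bonded to the imine nitrogen N8, whose double bond runs to the methylene carbon C3. As drawn, N8 carries a plus charge and B9 a minus charge. The bond changes are the same in both reactions: C1-C3 forms and C5-B9 breaks. C4-C5 rises to a double bond, while C1-C4 and N8-C3 each drop to a single bond. The one change between the members is the group on N8: an isopropyl group in the isopropyl member, a difluoromethyl group in the difluoromethyl member. N8 is one of the six reacting atoms and keeps its three neighbours in the product. It stands next to C3, where the new bond forms, and next to B9, where the old one breaks. Each product is a neutral aminoborane: N8 holds the boron with its two fluorines, its own group and a chain of four carbons, C3, C1, C4 and C5, ending in a carbon-carbon double bond.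

No lower barrier is named where the two lie within 1.0 kcal/mol; each structure is optimised at B3LYP-D3(BJ)/def2-SVP, and the harmonic frequencies are computed on it at the same level; all barriers here come from one level, B3LYP-D3(BJ)/def2-SVP, in the gas phase; the zero of both barriers is the reactant at its lowest located minimum; to get the zero-point-corrected energy, the harmonic vibrations' zero-point energy is added to the electronic energy.

In electronic energy, the isopropyl member has a barrier of 12.5 kcal/mol and the difluoromethyl member one of 5.0 kcal/mol; the gap is 7.5 kcal/mol, and the lower barrier is the difluoromethyl member's.

For the isopropyl member the barrier in the zero-point-corrected energy is 12.8 kcal/mol, for the difluoromethyl member it is 5.4 kcal/mol; between the two lies a gap of 7.4 kcal/mol, the difluoromethyl member being the lower.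

Going from electronic energy to the zero-point-corrected energy, the barrier of the isopropyl member moves by +0.3 kcal/mol, that of the difluoromethyl member by +0.4 kcal/mol; the gap between the two, counted as the difluoromethyl member's barrier less the isopropyl member's, changes from -7.5 kcal/mol to -7.4 kcal/mol, by 0.1 kcal/mol.

For the 101 pairs counted in this class, which 97 reactions make up, the same change of the kind of energy moves a barrier by 0.3 kcal/mol in the median and a pair's gap by 0.1 kcal/mol, sizes without sign; eight of ten gaps move by 0.2 kcal/mol or less; of the 71 pairs whose gap is called in electronic energy, the order in the zero-point-corrected energy is the same in 69, the reverse in none and too close to call in 2; this pair is one of those counted.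

With a further pair of the class in view, take the gap in electronic energy as the estimate of the gap in the zero-point-corrected energy, usually to within 0.2 kcal/mol; a barrier by itself moves by 0.3 kcal/mol in the median, at least twice as far as a gap (0.1 kcal/mol); what is counted is what the change of the kind of energy does to a pair's gap, not the error of the harmonic treatment.

Worked on this pair: a move of 0.1 kcal/mol, within the allowance of 0.2 kcal/mol; and the order stands: the lower barrier is the difluoromethyl member's in electronic energy and in the zero-point-corrected energy.

How often such an estimate holds was counted on some computed cases of the class; for further cases it may hold less often.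

The members are compared by their boat transition states, and the chair ones are left out.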